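The ring of atoms in which the bonds change exists at the saddle point of `N[CH2:2][CH:9]1C[CH:1]1[CH:8]=[CH2:4]>>N/[CH:2]=[CH:9]/C/[CH:1]=[CH:8]\[CH3:4]`, and it has six members: H2, C2, C9, C1, C8 and C4. Sorted by what happens to the bonds, this step stands with steps that start from one molecule, from two public data sets, recomputed at one level, in which likewise a carbon-hydrogen bond forms, a carbon-carbon bond breaks, a carbon-hydrogen bond breaks, two carbon-carbon single bonds become double bonds and a carbon-carbon double bond becomes a single bond. For the class it counts which bonds change and which of them share an atom, nothing else in the molecule; no member has more than 10 non-hydrogen atoms. The reactant is a cyclopropane whose three ring carbons are C1, C9 and an unlabelled methylene. C9 carries an aminomethyl group, whose carbon is C2, and C1 carries a vinyl group made up of C8 and the terminal methylene carbon C4. C2 bears the amino group and two hydrogens, one of them H2; C9, C1 and C8 bear one hydrogen each, and C4 bears two. The C2-H2 bond breaks, and the C4-H2 bond forms at the vinyl terminus. The C9-C1 bond breaks, which opens the cyclopropane between its two substituted carbons. C2-C9 rises to a double bond, C1-C8 rises to a double bond, and C4-C8 drops to a single bond. The product is an open chain of six carbons with the two new double bonds linked through the methylene. C2 now bears the amino group and one hydrogen, and C4 is a methyl group that holds the former H2. As drawn, the amino group and the methylene stand trans across C2-C9, while the methylene and C4 stand cis across C1-C8. B3LYP-D3(BJ)/def2-SVP for energies, geometries and harmonic frequencies alike, an ideal gas at 298.15 K and 1 atm; in this class one molecule passes through the saddle point, and barriers count from the minimum at the reactant end of the path. To the electronic barrier are added the changes in zero-point energy and thermal enthalpy and the entropy term, which is minus the temperature times the change in entropy. The electronic barrier of this step, 33.3 kcal/mol, becomes 30.7 kcal/mol in free energy: the correction amounts to -2.6 kcal/mol. The class is counted over 41 steps: their median correction is -3.9 kcal/mol, and four in five of them fall between -5.4 kcal/mol and -2.7 kcal/mol; the step told here lies over that range. On a further step of the class take 3.9 kcal/mol off the electronic barrier and keep a margin of 1.5 kcal/mol: that held in at least four of five counted steps. Checked on this step itself: 29.4 kcal/mol from the rule, 30.7 kcal/mol from the calculation, a distance of 1.3 kcal/mol, inside the margin; the margin is the greater distance from the median to an end of the range, so a step past the end nearer the median may still fall inside it.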